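Take what sits on the reacting atoms in `Fc1c(F)c(F)c([C:8]#[N+:5][S-:2])c(F)c1F.C[C:7]#[C:9]Br>>C[c:7]1[s:2][n:5][c:8](-c2c(F)c(F)c(F)c(F)c2F)[c:9]1Br`. On the left stands `Fc1c(F)c(F)c([C:8]#[N+:5][S-:2])c(F)c1F`, a chain of three atoms, C8, N5 and S2, attached to a benzene ring that carries five fluorines. C8 is the chain atom bonded to that ring, and the two ring carbons on either side of the point of attachment each carry a fluorine. N5 carries no group of its own and is drawn with a formal plus charge. S2 stands at the end of the chain, carries no group either, and is drawn with a formal minus charge. The partner, `C[C:7]#[C:9]Br`, is an alkyne with a different group at each end: C7 carries a methyl group and C9 carries a bromine.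

The step drawn here, read from left to right, is a 1,3-dipolar cycloaddition of a nitrile sulfide to an alkyne.

Two bonds form. C8-C9 is the new bond from the aryl-bearing carbon of the nitrile sulfide to the bromine-bearing carbon of the alkyne. S2-C7 is the new bond from the sulfur end of the chain to the methyl-bearing carbon. Nothing breaks outright as drawn: the other two bonds that change stay between the same atoms. C8-N5 is drawn triple in `Fc1c(F)c(F)c(C#[N+][S-])c(F)c1F` and stands as a ring bond in `C[c:7]1[s:2][n:5][c:8](-c2c(F)c(F)c(F)c(F)c2F)[c:9]1Br`. C9-C7 is drawn triple in the alkyne and stands as a ring bond in the product as well.

The product has a five-membered ring, joined by a single bond to the six-membered fluorinated ring. Going round the new ring from sulfur, the atoms run S2, then C7 with its methyl group, then C9 with its bromine, then C8 with the fluorinated aryl group, then N5, which is bonded to S2. The formal charges drawn on N5 and S2 are gone, and the product is drawn neutral. The methyl group stays on C7, the bromine stays on C9, and the fluorinated ring stays on C8, with all five of its fluorines in place.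

How far a bond has come means the share that it has made of its change in Wiberg bond order between the path's two ends; energies are electronic, at B3LYP-D3(BJ)/def2-SVP, in the gas phase, counted from the complex of the two partners. 17.3 kcal/mol is the barrier, -73.7 kcal/mol the reaction energy. The saddle point has C8-C9 at 2.36 Å (bond order 0.20) and S2-C7 at 2.75 Å (bond order 0.21). There the two forming bonds have come 17% of their way on the mean; in its class, 205 steps computed alike, the median is 18% and eight of ten lie between 16% and 20%: this step lies at the lower edge of that span, within a point of its end. These steps split at their median reaction energy, -75.4 kcal/mol: the more downhill half has its saddle points at a median of 17%, the other half at 19%: in this class the bonds have come less far at the saddle points of the more downhill steps; this step is of the less downhill half. Three classes computed alike, in the order of their median reaction energies, each with that median and with the median of how far the bonds have come at its saddle points: this step's own class, 205 steps: -75.4 kcal/mol, 18%; 2,117 steps of the kind a Claisen-type [3,3]-sigmatropic rearrangement of an allyl vinyl or allyl aryl ether, sulfide or amine: -16.3 kcal/mol, 44%; 632 steps of the kind an electrocyclic ring opening of a cyclobutenone to a vinylketene: -1.5 kcal/mol, 59%. In this step's class the bonds have come within 2 points of the class's median in eight of ten or more of the steps: so much to allow for on a next step of the class; less far the more downhill that next step is. On the same geometries the more reliable ωB97M-V/def2-TZVP gives this step a reaction energy of -85.6 kcal/mol. At ωB97M-V/def2-TZVP the median reaction energy for this step's class would be about -83 kcal/mol in place of -75.4 kcal/mol.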